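In the reaction `F[C:1]([CH:5]=[CH2:9])=[CH2:7].c1ccc([C:8](c2ccccc2)=[S:2])cc1>>F[C:1]1=[CH:5][CH2:9][C:8](c2ccccc2)(c2ccccc2)[S:2][CH2:7]1`, a fluorine sits on C1, which stands next to the methylene end C7 and to the methine carbon C5, and two phenyl rings sit on C8, the thiocarbonyl carbon. The step drawn here, read from left to right, is a hetero-Diels-Alder reaction of a diene with a thiocarbonyl compound.

The diene on the left is a chain of four carbons, C7, C1, C5 and C9, drawn with the double bonds C1-C7 and C9-C5 joined through the single bond C5-C1. Both of its ends, C7 and C9, are methylene groups, each carrying two hydrogens, and C5 carries one hydrogen. The thiocarbonyl compound has a carbon, C8, with a double bond to the sulfur S2 and single bonds to the two phenyl rings; S2 has no other neighbour. The right side shows one molecule, a six-membered ring of five carbons and one sulfur, with the atoms in the sequence C1, C5, C9, C8, S2, C7. Two new bonds join the partners: C9-C8 forms between a methylene end of the diene and the thiocarbonyl carbon, and C7-S2 forms between the other methylene end and the sulfur. Of the drawn double bonds, C1-C7 drops to a single bond, C9-C5 drops to a single bond and C8-S2 drops to a single bond. C5-C1 rises to a double bond, and the fluorine-bearing C1 is now a ring alkene carbon. In the ring, C8 carries both phenyl rings and is bonded to S2 and C9, while S2 links C8 to the methylene carbon C7.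

The comparison is of electronic energies in the gas phase; both levels are run on one set of geometries, from B3LYP-D3(BJ)/def2-SVP; reaction energies are differences between the separate, relaxed molecules of the two sides. This step's reaction energy is -31.1 kcal/mol at B3LYP-D3(BJ)/def2-SVP and -35.7 kcal/mol at ωB97M-V/def2-TZVP, a shift of -4.6 kcal/mol. Within the class, over 160 counted steps, the median shift is -3.8 kcal/mol, with eight of ten between -5.9 kcal/mol and -1.6 kcal/mol; this step, one of those counted, lies inside that span. As to a further step of the class, the class's rule gives that step's reaction energy at ωB97M-V/def2-TZVP as the one at B3LYP-D3(BJ)/def2-SVP less 3.8 kcal/mol, usually to within 2.2 kcal/mol, as far as that span reaches from the median; the margin is on the shift between the two levels alone, not on how accurate either level is; in this class the margin exceeds half of the median shift (2.2 kcal/mol against 3.8 kcal/mol): eight of ten counted steps shift the same way, by anything from -5.9 kcal/mol to -1.6 kcal/mol, so the rule gives the direction rather than the size. Worked on this step, -31.1 kcal/mol less 3.8 kcal/mol makes -34.9 kcal/mol; the calculation at ωB97M-V/def2-TZVP has -35.7 kcal/mol, a gap of 0.8 kcal/mol, inside the margin; the rule aside, 4.6 kcal/mol separates the value at B3LYP-D3(BJ)/def2-SVP from the value at ωB97M-V/def2-TZVP.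

How often such an estimate holds was counted on some computed cases of the class; for further cases it may hold less often.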